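`CC(C)(C)OC[C@@:6]1(F)[N:5]=[N:2]1`

As a synthetic chemist I start at C6 in `CC(C)(C)OC[C@@:6]1(F)[N:5]=[N:2]1>>CC(C)(C)OC[C:6]F.[N:5]#[N:2]`: this ring carbon carries a fluorine and a methylene group, and that methylene carries the oxygen of a tert-butyl ether. As drawn, from left to right, this step is a loss of dinitrogen from a diazirine to a carbene. The left side is a single molecule, and its ring has three members: one carbon and two nitrogens, with a double bond between the nitrogens. N2 and N5 carry no substituent of their own, and the drawing puts no formal charge on any atom. The ether oxygen stands one carbon away from C6, and the tert-butyl group lies beyond that oxygen. The right side holds two molecules. One is the carbene `CC(C)(C)OC[C:6]F`, in which C6 is drawn with two bonds and no charge, where the ring carbon on the left has four bonds. The other is dinitrogen, `[N:5]#[N:2]`, built from N5 and N2. Reading across the arrow, C6-N5 breaks, and C6-N2 breaks in the same step. The drawing shows no new bond between atoms that start out unconnected. The link between N5 and N2 is there on both sides: N5-N2 is a double bond in the ring and rises to a triple bond in dinitrogen.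

The level is B3LYP-D3(BJ)/def2-SVP in the gas phase, for geometries and harmonic frequencies too; in this class one molecule becomes two; for both reaction energies the reactant side's energy is taken off the product side's: a difference between the separate, relaxed molecules of the two sides; each species counts as an ideal gas at 1 atm, 298.15 K. The electronic reaction energy of this step, 14.0 kcal/mol, becomes -1.3 kcal/mol in free energy: the correction amounts to -15.3 kcal/mol. -12.2 kcal/mol is the entropy term by itself: splitting one molecule into two trades vibration for translation and rotation; beside the entropy term stands -3.1 kcal/mol of zero-point energy and thermal enthalpy. For the 8,144 computed steps of whatever class in which one molecule becomes two, the largest with 24 non-hydrogen atoms, the middle one of the corrections is -15.1 kcal/mol; four in five stay between -17.1 kcal/mol and -13.3 kcal/mol; a step of an unknown class can go by this: take 15.1 kcal/mol off its electronic reaction energy, give or take 2.0 kcal/mol. The margin is too narrow for some kinds of splitting, though, which take off about 18 kcal/mol. Among 107 counted steps of this class the median correction is -14.3 kcal/mol; -14.8 kcal/mol to -12.9 kcal/mol holds four in five; the step told here stands under that range. For a further step of the class: take 14.3 kcal/mol off its electronic reaction energy to obtain the one in free energy; margin 1.4 kcal/mol, that range's farthest reach from its median; neither margin says how accurate a reaction energy is at this level: each measures the spread of the correction. Worked on this step, the rule by the count of molecules gives -1.1 kcal/mol; computed: -1.3 kcal/mol; 0.2 kcal/mol apart, inside the count's margin of 2.0 kcal/mol. The class's rule, worked likewise: 14.0 kcal/mol less 14.3 kcal/mol gives -0.3 kcal/mol, 1.0 kcal/mol from the computed -1.3 kcal/mol, inside the class's margin of 1.4 kcal/mol; on this step the rule by the count of molecules is the closer of the two; since the class's margin is the longer side of the class's range, a step beyond the end nearer the median can still lie inside that margin. This step's electronic reaction energy is better taken from ωB97M-V/def2-TZVP, which on the same geometries gives +6.9 kcal/mol.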